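`CC(C)[C@@H:5](C)[CH2:6][O:2][CH:1]=[O:7]>>CC(C)[C:5](C)=[CH2:6].[O:2]=[CH:1][OH:7]`

`C[C@@H:5](c1ccc([N+](=O)[O-])cc1)[CH2:6][O:2][CH:1]=[O:7]>>C[C:5](c1ccc([N+](=O)[O-])cc1)=[CH2:6].[O:2]=[CH:1][OH:7]`

Read from left to right, both reactions drawn here are of one class: each is an ester pyrolysis (syn elimination of an acid from a carboxylic or carbonic ester).

The single change: the group on C5, isopropyl in the isopropyl member and 4-nitrophenyl in the 4-nitrophenyl member. The rest of the two reactants is identical. Each is a formate ester: C1 is the formyl carbon, double-bonded to O7 and single-bonded to O2, and O2 is bonded to the methylene carbon C6. C6 is bonded to C5, a stereocentre carrying H5, a methyl group and the varied group.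

Bond changes, the same in both members: H5-O7 forms, H5-C5 breaks, C6-O2 breaks. C5-C6 rises to a double bond, O2-C1 rises to a double bond, and C1-O7 drops to a single bond. At the transition state the reacting atoms H5, O7, C1, O2, C6 and C5 form a ring of six atoms.

Position of the changed group: directly on C5, an atom that loses a bond. In the isopropyl member it is attached through its central carbon, which bears two methyl groups. In the 4-nitrophenyl member it is attached through a carbon of a benzene ring, and the nitro group stands para to that carbon, further off from the reacting atoms.

Products: in each member an alkene with a terminal methylene at C6, with C5 carrying the methyl group and the varied group, plus formic acid, where the former H5 sits on O7 and O2 is the carbonyl oxygen.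

Gaps of 1.0 kcal/mol or less are left uncalled; each structure is the one optimised in the gas phase, with the solvent model added by a single-point calculation; all barriers here are electronic energies from one level, B3LYP-D3(BJ)/def2-SVP; either member's barrier starts from the reactant at its lowest located minimum.

The barriers in the gas phase are 49.1 kcal/mol for the isopropyl member and 45.9 kcal/mol for the 4-nitrophenyl member; the 4-nitrophenyl member's is the lower by 3.2 kcal/mol.

In a conductor-like polarizable continuum model of toluene, the isopropyl member has a barrier of 48.6 kcal/mol and the 4-nitrophenyl member one of 45.9 kcal/mol; the gap is 2.7 kcal/mol, and the lower barrier is the 4-nitrophenyl member's.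

With the change of medium the isopropyl member's barrier moves by -0.5 kcal/mol and the 4-nitrophenyl member's by 0.0 kcal/mol; the gap, the 4-nitrophenyl member's barrier less the isopropyl member's, goes from -3.2 kcal/mol to -2.7 kcal/mol: a move of 0.5 kcal/mol.

Across 195 counted pairs of 216 reactions in this class, a single barrier moves by a median of 0.4 kcal/mol, the gap of a pair by a median of 0.4 kcal/mol, signs left aside; eight of ten gaps stay within 0.8 kcal/mol; the order that is called in the gas phase, in 136 pairs, stands in the conductor-like model of toluene in 130, is turned round in none and is too close to call in 6; this pair is among those counted.

If a further pair of this class is in question, the gap in the gas phase carries over to the conductor-like model of toluene as it is, within 0.8 kcal/mol in eight cases of ten; a barrier by itself moves by 0.4 kcal/mol in the median, no further than a gap (0.4 kcal/mol); these numbers are on the change of medium alone, not on how true the continuum model is.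

Here the gap moves by 0.5 kcal/mol, which is within the allowance of 0.8 kcal/mol; the order of the two holds, with the 4-nitrophenyl member the lower in the gas phase as in the conductor-like model of toluene.

How often such an estimate holds was counted on some computed cases of the class; for further cases it may hold less often.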